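In `O=C1C=CC(=O)[C:8](Cl)=[CH:6]1` the ring double bond C6-C8 has a hydrogen on C6 and a chlorine atom on C8. In `CC(=O)[C:8]1=[CH:6]C(=O)C=CC1=O` an acetyl group stands on C8 in that place, and C6 again has its hydrogen. A ring carbonyl carbon stands beside C6, and another beside C8. The partner in both reactions is `C=C[C:1]#[N+:9][O-:3]`, with a vinyl group on C1, then N9, then O3 at the other end.

What do the two ring carbons have to do? The chloro reaction as drawn is `C=C[C:1]#[N+:9][O-:3].O=C1C=CC(=O)[CH:6]=[C:8]1Cl>>C=C[C:1]1=[N:9][O:3][C@:8]2(Cl)C(=O)C=CC(=O)[C@H:6]12`, and the acetyl reaction differs from it in the group on C8 alone. C1-C6 forms, O3-C8 forms, C1-N9 drops from a triple to a double bond, and C6-C8 drops to a single bond. A new ring of five atoms closes through C1, N9, O3, C8 and C6. The varied group stands on an atom that gains a bond, and C8 ends up with four neighbours: O3, C6, a carbonyl carbon and the group itself.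

What should this one change do to the barrier? The forecaster reasoned that the nitrile oxide would give electrons to the quinone. The forecaster argued that an acetyl group on C8 would pull electron density out of the double bond and would carry charge arriving at C8. A chlorine atom should withdraw electrons too, but its lone pairs should push some back. The forecaster judged that the extra size of the acetyl group would cost less than its electronic pull would gain. The forecaster expected the acetyl member to have the lower barrier, and it guessed a size for the gap.

The level here is ωB97M-V/def2-TZVP//B3LYP-D3(BJ)/def2-SVP in the gas phase and the kind of energy electronic energy, save where another is named; a barrier is measured from the separated molecules. The blind forecast that the acetyl member would have the lower barrier holds: the barrier in electronic energy above the separated molecules at ωB97M-V/def2-TZVP//B3LYP-D3(BJ)/def2-SVP in the gas phase for the chloro member, 9.7 kcal/mol, is higher than that for the acetyl member, 4.8 kcal/mol. On the margin between the two, the blind forecast of 2.5 kcal/mol for the gap by which the acetyl member would lie below the other, both barriers taken in electronic energy above the separated molecules at ωB97M-V/def2-TZVP//B3LYP-D3(BJ)/def2-SVP in the gas phase, came out 2.4 kcal/mol too small. The barrier in electronic energy above the separated molecules at ωB97M-V/def2-TZVP//B3LYP-D3(BJ)/def2-SVP in the gas phase of the acetyl member lies 4.9 kcal/mol below that of the chloro member.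

What do the forming bonds look like at the transition state? The bond to ask about next is O3-C8, which closes on the atom that carries the group, and then C1-C6 at its ring neighbour. The bond orders are of Wiberg's kind, in the IAO basis and the charges are IAO charges, at B3LYP-D3(BJ)/def2-SVP. At the transition state of the chloro member, O3-C8 is less advanced than C1-C6, and at the transition state of the acetyl member, O3-C8 is less advanced than C1-C6. The two members are about the same in the share of its change in bond order that C1-C6 has made, the share of its change in bond order that O3-C8 has made, the charge on C1 and the charge on O3, all at the transition state. The transition state is early in both members.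

What remains to compare at that point are the two ring carbons. On the atom that bears the group, the charge on C8 at the transition state of the chloro member, -0.02 e, is more positive than that at the transition state of the acetyl member, -0.06 e. On its ring neighbour, the charge on C6 at the transition state of the chloro member, -0.20 e, is more negative than that at the transition state of the acetyl member, -0.16 e.

Where does the step end? The reaction energy in electronic energy between the separate, relaxed molecules of the two sides at ωB97M-V/def2-TZVP//B3LYP-D3(BJ)/def2-SVP in the gas phase for the acetyl member, -45.7 kcal/mol, is lower than that for the chloro member, -44.0 kcal/mol.

And how far does the gap between the members hang on the level? The barrier in electronic energy above the separated molecules at B3LYP-D3(BJ)/def2-SVP in the gas phase for the acetyl member, -0.5 kcal/mol, is lower than that for the chloro member, 4.9 kcal/mol.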